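In `COc1cccc([C:1]2=[C:6](C(F)(F)F)[CH2:4][C:7](=[O:2])[CH2:3]2)c1>>COc1cccc([C:1]([C:6](C(F)(F)F)=[CH2:4])=[CH2:3])c1.[C-:7]#[O+:2]` two bonds have to break, C4-C7 and C3-C7, and no pair of atoms that was unbonded becomes bonded. The reactant is a neutral cyclic ketone with a five-membered carbon ring and one carbon-carbon double bond in the ring. C7 is the carbonyl carbon: it is double-bonded to O2 and stands between the methylene carbons C3 and C4, each of which bears two hydrogens. On its other side C3 is joined to C1, and C4 is joined to C6; C1 and C6 are the two ends of the ring double bond. C1 carries a phenyl ring with a methoxy group in the meta position, and C6 carries a trifluoromethyl group. Both breaking bonds meet at C7, and with their loss the ring opens and C7 departs with O2 as carbon monoxide, a separate molecule in which C7-O2 is drawn as a triple bond, with a formal negative charge on C7 and a formal positive charge on O2. What remains is an open-chain diene: C4-C6 rises to a double bond, C1-C3 rises to a double bond, C3 and C4 are now methylene ends, and C1-C6 drops to a single bond. This reaction's class has a card (a summary in numbers, counted over reactions of one class), which rests on 32 reactions of our own computing; each is, as drawn, a cheletropic loss of carbon monoxide from a cyclic ketone to a diene; they all start from a 3-cyclopentenone with a chloro, methoxycarbonyl, methyl, phenyl or trifluoromethyl group on one double-bond carbon and an aryl or hetaryl group on the other. Among the card's reactions the group on the other double-bond carbon changes. Electronic energies throughout, at ωB97M-V/def2-TZVP//B3LYP-D3(BJ)/def2-SVP in the gas phase; barriers are measured from the minimum at the reactant end of the path. The card's barriers have a median of 57.3 kcal/mol; eight of ten lie between 55.0 kcal/mol and 58.1 kcal/mol. The card's test on itself: each member is left out in turn and given the median of the others; the mean absolute error is 0.9 kcal/mol, and 81% of the estimates lie within two kcal/mol. This reaction's own estimate, made without it, is 57.3 kcal/mol. For this reaction the calculation gives a barrier of 56.9 kcal/mol. Among the card's barriers this one lies inside the span that holds eight of ten. Estimate and calculation lie 0.4 kcal/mol apart, the estimate too high; on the mean the card errs by 0.9 kcal/mol, so this miss is the smaller. For the two breaking bonds the card keeps two counts: one of the shorter and one of the longer in each reaction; at the saddle point, the shorter breaking bond (C3-C7 here) measures 2.07 Å to 2.12 Å in eight of ten of the card's reactions, 2.08 Å by the card's estimate and 2.12 Å in the calculation; the longer breaking bond (C4-C7 here) measures 2.13 Å to 2.19 Å in eight of ten of the card's reactions, 2.16 Å by the card's estimate and 2.13 Å in the calculation.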